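`O=C1CC[N+:5](=[CH2:4])[N-:9]1.CCO[C:2]#[CH:8]`

Two bonds have to be made, C4-C2 and N9-C8, and the drawing shows none broken outright: `O=C1CC[N+:5](=[CH2:4])[N-:9]1.CCO[C:2]#[CH:8]>>CCO[C:2]1=[CH:8][N:9]2C(=O)CC[N:5]2[CH2:4]1`. A sceptic reads that line atom by atom and takes no label for granted. In `[CH2:4]=[N+:5]1CCC(=O)[N-:9]1`, C4 is the methylene carbon, drawn with a double bond to N5. N5 carries the formal plus charge, and N9, its neighbour in the ring, carries the formal minus charge. N9 is also joined to the carbonyl carbon of that ring. In `[CH:8]#[C:2]OCC`, C2 bears the ethoxy group, and C8 is the alkyne carbon that bears the hydrogen. C4-N5 is drawn double on the left and single on the right. C2-C8 is drawn triple on the left and double on the right. The drawn product, `CCO[C:2]1=[CH:8][N:9]2C(=O)CC[N:5]2[CH2:4]1`, has C4 joined to C2 and N9 joined to C8, with the ethoxy group still on C2. N5 and N9 stay joined to each other, and the new ring runs through N5, C4, C2, C8 and N9. C4 holds two hydrogens on both sides of the arrow, and C8 holds its one hydrogen on both sides. The carbonyl group and the two ring methylene groups are drawn alike on both sides, and so is the ethyl end of the ethoxy group.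

The step drawn here, read from left to right, is a 1,3-dipolar cycloaddition of an azomethine imine to an alkyne.

The drawing stops there; energies and distances have to come from the calculation. A claim that two bonds form is cheap, and a sceptic asks what it costs and where on the path it happens. The terms need fixing: energies are given in electronic energy at B3LYP-D3(BJ)/def2-SVP in the gas phase and a barrier is counted from the complex of the two partners, unless something else is named. Likewise, the charges are IAO charges and the bond orders are of Wiberg's kind, in the IAO basis.

Where does the transition state lie? The transition state is reached at 33% of the stretch of the path in which the bonds change. Where do C4 and C2 stand at that point, and N9 and C8? The point at 33% of the stretch of the path in which the bonds change has an electronic energy at B3LYP-D3(BJ)/def2-SVP in the gas phase of 13.0 kcal/mol above the complex of the two partners, with 2.16 Å for C4-C2 (bond order 0.32), 2.36 Å for N9-C8 (0.23). How high is that climb? The calculation finds a 13.0 kcal/mol barrier at B3LYP-D3(BJ)/def2-SVP in the gas phase, in electronic energy, above the complex of the two partners. Right beside it stands a 16.0 kcal/mol barrier at ωB97M-V/def2-TZVP//B3LYP-D3(BJ)/def2-SVP in the gas phase, in electronic energy, above the complex of the two partners. And how far have C4-C2 and N9-C8 come in bond order at the transition state? The two forming bonds have made 27% of their change in bond order at the transition state, on average: by that measure (under 40% early, over 60% late) it is early; where it lies on the way, in per cent of the stretch, is another measure. Along the path the bonds change in one stage.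

Now on along the path, towards the product end, with the same two bonds in view. What do C4-C2 and N9-C8 show once the energy has passed that summit? The point at 74% of the stretch of the path in which the bonds change has an electronic energy at B3LYP-D3(BJ)/def2-SVP in the gas phase of 15.4 kcal/mol below the complex of the two partners, with 1.59 Å for C4-C2 (bond order 0.91), 1.93 Å for N9-C8 (0.72). Still, the path goes on beyond the point at 74% of that stretch: the energy there is still 44.0 kcal/mol above the minimum at the product end of the path. The step carries a reaction energy of -59.4 kcal/mol at B3LYP-D3(BJ)/def2-SVP in the gas phase, in electronic energy, between the minima at the two ends of the path.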